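The groups on and beside the reacting atoms can be read from the drawing of the step, `CCOc1cccc[c:3]1[O:6]/[CH:9]=[N:2]/C>>CCOc1cccc[c:3]1[N:2](C)[CH:9]=[O:6]`. As drawn, from left to right, this step is a Chapman rearrangement. In the reactant `CCOc1cccc[c:3]1[O:6]/[CH:9]=[N:2]/C`, C3 is a carbon of a benzene ring; one of its ring neighbours carries an ethoxy group, and the other carries a hydrogen. The third bond of C3 goes to O6, and O6 has C9 as its second partner. C9 carries one hydrogen and is joined to N2 by a double bond, and N2 carries a methyl group. The atoms C3, O6, C9 and N2 make up an open chain, with C3 and N2 at its two ends, and the ring and the methyl group stand at those ends. The product `CCOc1cccc[c:3]1[N:2](C)[CH:9]=[O:6]` is a formamide. Its nitrogen, N2, is bonded to three carbons: C3 of the ring, the methyl carbon and C9. C9 is the carbonyl carbon, with O6 as its oxygen, and O6 has no other partner. The new bond on the product side is C3-N2, and C3-O6 is gone. Within the former chain, O6-C9 rises to a double bond and C9-N2 drops to a single bond.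

Electronic energies in the gas phase are used throughout; both levels are run on one set of geometries, from B3LYP-D3(BJ)/def2-SVP; each reaction energy is taken between the reactant and the product, each at its lowest located minimum. The reaction energy of this step is -22.5 kcal/mol at B3LYP-D3(BJ)/def2-SVP, -21.2 kcal/mol at B3LYP-D3(BJ)/def2-TZVP; the shift is +1.3 kcal/mol. Among the 151 steps counted for this class, the same change of level shifts the reaction energy by +1.0 kcal/mol in the median, by +0.2 kcal/mol to +1.6 kcal/mol in eight of ten; this step is among those counted and lies inside that span. With a further step of this class in hand, the reaction energy at B3LYP-D3(BJ)/def2-TZVP is estimated as the one at B3LYP-D3(BJ)/def2-SVP plus 1.0 kcal/mol, allowing 0.8 kcal/mol, that span's farthest reach from its median; the margin is on the shift between the two levels alone, not on how accurate either level is. This step by the rule: -22.5 kcal/mol plus 1.0 kcal/mol comes to -21.5 kcal/mol; the value computed at B3LYP-D3(BJ)/def2-TZVP is -21.2 kcal/mol, a gap of 0.3 kcal/mol, inside the margin.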